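Take the reaction on the board, `Fc1ccccc1[C:9]#[N+:3][S-:4].CS[CH:6]=[CH2:8]>>CS[C@H:6]1[S:4][N:3]=[C:9](c2ccccc2F)[CH2:8]1`, and begin with what sits on the reacting atoms. On the left you have a chain of three atoms: C9, N3 and S4. C9 is triple-bonded to N3, N3 bears a formal plus charge, and S4, at the end of the chain, bears a formal minus charge. What hangs on C9? A phenyl ring with a fluorine on the ring carbon next to the point of attachment. The second partner is a vinyl sulfide: C6 and C8 share a double bond, C6 carries one hydrogen and a methylthio group, and C8 is a methylene end with two hydrogens.

Now look at the right-hand side. The product as drawn is a five-membered ring in which a sulfur is bonded to a nitrogen. Walk round it: S4 is bonded to N3, N3 to C9, C9 to C8, C8 to C6, and C6 back to S4. Which bonds are new? Two of them: C9-C8 forms and S4-C6 forms. So the two ends of the chain each take one carbon of the double bond: C9, with its aryl ring, meets the methylene end C8, and S4 meets C6, the carbon with the methylthio group. What becomes of the multiple bonds? C8-C6 drops to a single bond. C9-N3, triple in the reactant, is a double bond in the product. N3 and S4 carry no formal charge in the product. Does anything leave? No: every atom of both partners is still there in the product. The methylthio group stays on C6 and the aryl ring stays on C9. That leaves C6 with four different neighbours: its hydrogen, C8, S4 and the methylthio sulfur.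

Energies are electronic, at B3LYP-D3(BJ)/def2-SVP; the barrier is counted from the complex of the two partners; each number in a solvent rests on single points at the gas-phase geometries and is set against the gas phase; 0.5 kcal/mol or less counts as about the same. For this step the calculation finds a barrier of 11.8 kcal/mol in the gas phase. For acetonitrile, the conductor-like model raises the barrier by 1.2 kcal/mol; SMD raises it by 1.1 kcal/mol. For toluene, the conductor-like model raises the barrier by 0.6 kcal/mol; SMD raises it by 0.6 kcal/mol. Of the two solvents in the conductor-like model, acetonitrile gives the higher barrier, by 0.6 kcal/mol. By charge is meant the IAO charge. The labelled atoms, as drawn, are C9, N3 and S4 of the chain and C6 and C8 of the vinyl group; at them C9-C8 and S4-C6 form, C9-N3 ends as a double bond and C8-C6 drops to a single bond. The labelled atoms bear about as much charge, whatever its sign, at the transition state as at the reactant end of the path. Of every 100 steps computed alike whose labelled atoms bear about as much charge, signs aside, at the transition state, acetonitrile in the conductor-like model lowers the barrier in 47, leaves it about the same in 35 and raises it in 18: this step is one of the 18 with the higher barrier; in SMD acetonitrile raises this step's barrier.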